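What is the barrier of the step `[H]/[N:7]=[CH:5]/[CH:4]=[C:3]=C.N=[CH2:2]>>[H]/N=[CH:2]/[C:3](=C)/[CH:4]=[CH:5]\[NH2:7]`, and how far does that number differ from one level of theory to another?

Two bonds have to form, C3-C2 and N7-H2, and one has to break, C2-H2. Hydrogen H2 passes from C2 of `[CH2:2]=N` to N7 of `[H]/[N:7]=[CH:5]/[CH:4]=[C:3]=C`, and C2 attaches to C3 in the same step. Along the chain of `[H]/[N:7]=[CH:5]/[CH:4]=[C:3]=C`, N7-C5 drops to a single bond, C3-C4 drops to a single bond, and C4-C5 rises to a double bond. C3 stays doubly bonded to its methylene end, and the product is `[H]/N=[CH:2]/[C:3](=C)/[CH:4]=[CH:5]\[NH2:7]`. At the saddle point the reacting atoms C3, C2, H2, N7, C5 and C4 form a ring of six atoms.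

The saddle point and the minima on both sides were optimised at B3LYP-D3(BJ)/def2-SVP, in the gas phase. Every other level here is a single point on those geometries. How high is the barrier at the level of the optimisation, and what do the single points give for it?

Unless something else is named, an energy here is an electronic energy at B3LYP-D3(BJ)/def2-SVP in the gas phase, and a barrier is counted from the separated molecules. The starting figure for this step is a 27.4 kcal/mol barrier in electronic energy above the separated molecules at B3LYP-D3(BJ)/def2-SVP in the gas phase. With the dispersion term taken away, the calculation arrives at a 33.2 kcal/mol barrier in electronic energy above the separated molecules at B3LYP/def2-SVP//B3LYP-D3(BJ)/def2-SVP in the gas phase. At B3LYP-D3(BJ)/def2-SVP, in electronic energy, the D3(BJ) dispersion term lowers the barrier, counted from the separated molecules, by 5.8 kcal/mol.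

What do the two remaining levels, M06-2X/def2-TZVP and ωB97M-V/def2-TZVP, give for this saddle point? Each takes the optimised structures as they stand. The first of them yields a 35.1 kcal/mol barrier in electronic energy above the separated molecules at M06-2X/def2-TZVP//B3LYP-D3(BJ)/def2-SVP in the gas phase. Set against B3LYP-D3(BJ)/def2-SVP, M06-2X/def2-TZVP//B3LYP-D3(BJ)/def2-SVP raises the barrier, counted from the separated molecules, by 7.8 kcal/mol, both in electronic energy in the gas phase. The second yields a 36.1 kcal/mol barrier in electronic energy above the separated molecules at ωB97M-V/def2-TZVP//B3LYP-D3(BJ)/def2-SVP in the gas phase. Set against B3LYP-D3(BJ)/def2-SVP, ωB97M-V/def2-TZVP//B3LYP-D3(BJ)/def2-SVP raises the barrier, counted from the separated molecules, by 8.7 kcal/mol, both in electronic energy in the gas phase.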